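In `CN(C)[C@@H]1[C@@H](C=O)[C@@H:8]2[CH:7]=[N:6][C@H:3]1[N:4]=[N:9]2>>CN(C)[C@@H]1[C@@H](C=O)[CH:8]=[CH:7][N:6]=[CH:3]1.[N:9]#[N:4]` two bonds have to break, C8-N9 and N4-C3, and N4 and N9 leave as dinitrogen, joined to each other by a triple bond; no bond has to be made between atoms that were apart. The reactant carries a six-membered ring of C3, N6, C7, C8 and two unlabelled carbons. C3 and C8 stand opposite each other in that ring and are linked a second time through N4 and N9, which share a double bond. A further double bond joins C7 to N6. C3 and C8 each bear one hydrogen. The unlabelled ring carbon next to C3 carries a dimethylamino group, and the unlabelled ring carbon next to C8 carries a formyl group; these two carbons are bonded to each other, and each bears one hydrogen. The product is a six-membered ring with N6 as its one nitrogen: C3-N6 rises to a double bond, C8-C7 rises to a double bond, and N6-C7 drops to a single bond. Of this reaction's class 30 reactions are computed by us and summarised on a card (the numbers of one class's reactions, counted together); each is, as drawn, a retro-Diels-Alder loss of dinitrogen from the bridged adduct of an azine and an alkene or allene; all of them start from the adduct of 3-methyl-1,2,4,5-tetrazine, pyridazine or a 1,2,4-triazine, and a monosubstituted alkene, an (E)-1,2-disubstituted alkene, a 1,1-disubstituted alkene or a cyclopropene; they have 13 to 15 non-hydrogen atoms in all. At ωB97M-V/def2-TZVP//B3LYP-D3(BJ)/def2-SVP in the gas phase, all energies are electronic; a barrier counts from the minimum at the reactant end of the path. The card's barriers: median 10.2 kcal/mol; eight in ten from 9.3 kcal/mol to 12.6 kcal/mol. As an estimate for a member left out, the median of the others has a mean absolute error of 1.1 kcal/mol; for 83% of the members it lies within two kcal/mol. Made without this reaction, the estimate is 10.2 kcal/mol. Computed for this reaction itself, the barrier is 9.8 kcal/mol. Among the card's barriers this one lies inside the span that holds eight of ten. The estimate missed by 0.4 kcal/mol, too high; that is smaller than the card's mean error of 1.1 kcal/mol. The two breaking bonds go by length on the card: the shorter of each reaction with the shorter ones, the longer with the longer; at the saddle point, eight of ten of the card's reactions show the shorter breaking bond (N4-C3 here) at 1.77 Å to 1.81 Å; estimate 1.80 Å, calculation 1.74 Å; eight of ten of the card's reactions show the longer breaking bond (C8-N9 here) at 1.83 Å to 1.88 Å; estimate 1.84 Å, calculation 1.89 Å.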